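The reaction is drawn as `C1CC1[S-:1].CC(C)C[S:9][S:5]C>>C[S:5][S:1]C1CC1.CC(C)C[S-:9]`. On the left, S1 carries the formal negative charge and is bonded to a carbon of a three-membered ring. The disulfide holds S5 and S9 side by side: S5 bears a methyl group and S9 an isobutyl group. On the right, S1-S5 forms, S5-S9 breaks, and the formal negative charge stands on S9, which keeps its isobutyl group. S5 keeps its methyl group and changes its sulfur partner.

The step drawn here, read from left to right, is a thiol-disulfide exchange, in which a thiolate attacks one sulfur of a disulfide and the other sulfur leaves as a thiolate. This calculation treats one thiolate anion and one disulfide in a continuum model of the solvent, with no explicit solvent molecule and with no thiol or added base.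

Two questions stand open. How high is the barrier at this one saddle point? And what number carries that name once the kind of energy, the level of theory and the medium are varied?

A convention has to come before any number: unless something else is named, an energy here is an electronic energy at ωB97M-V/def2-TZVP on geometries from B3LYP-D3(BJ)/ma-def2-SVP (with p functions on hydrogen) in a conductor-like polarizable continuum model of water and a barrier is counted from the separated molecules; the geometries were optimised in that medium too. On that footing, the step has a barrier that comes to 10.3 kcal/mol above the separated molecules, in electronic energy at ωB97M-V/def2-TZVP//B3LYP-D3(BJ)/ma-def2-SVP (with p functions on hydrogen) in a conductor-like polarizable continuum model of water.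

Zero-point energy is the first term to enter the count. The step then has a barrier that comes to 10.2 kcal/mol above the separated molecules, in electronic energy with zero-point energy at ωB97M-V/def2-TZVP//B3LYP-D3(BJ)/ma-def2-SVP (with p functions on hydrogen) in a conductor-like polarizable continuum model of water. The barrier, counted from the separated molecules, moves by 0.1 kcal/mol when electronic energy with zero-point energy takes the place of electronic energy at B3LYP-D3(BJ)/ma-def2-SVP (with p functions on hydrogen) in a conductor-like polarizable continuum model of water: the two values count as about the same.

The enthalpy of activation is the difference in enthalpy between the saddle point and the separated reactants. For this step the calculation yields a barrier that comes to 10.7 kcal/mol above the separated molecules, in enthalpy at ωB97M-V/def2-TZVP//B3LYP-D3(BJ)/ma-def2-SVP (with p functions on hydrogen) in a conductor-like polarizable continuum model of water. The barrier, counted from the separated molecules, moves by 0.4 kcal/mol when enthalpy takes the place of electronic energy at B3LYP-D3(BJ)/ma-def2-SVP (with p functions on hydrogen) in a conductor-like polarizable continuum model of water: the two values count as about the same.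

Free energy comes next, and the step shows a barrier that comes to 19.6 kcal/mol above the separated molecules, in free energy (harmonic, 1 atm) at ωB97M-V/def2-TZVP//B3LYP-D3(BJ)/ma-def2-SVP (with p functions on hydrogen) in a conductor-like polarizable continuum model of water. The barrier, counted from the separated molecules, rises by 9.3 kcal/mol when free energy (harmonic, 1 atm) takes the place of electronic energy at B3LYP-D3(BJ)/ma-def2-SVP (with p functions on hydrogen) in a conductor-like polarizable continuum model of water. The treatment of the low modes is a further choice, and it leads to a barrier that comes to 22.1 kcal/mol above the separated molecules, in free energy (low modes after Grimme, 1 atm) at ωB97M-V/def2-TZVP//B3LYP-D3(BJ)/ma-def2-SVP (with p functions on hydrogen) in a conductor-like polarizable continuum model of water. The standard state is the remaining choice. With harmonic modes, the step has a barrier that comes to 17.7 kcal/mol above the separated molecules, in free energy (harmonic, 1 M) at ωB97M-V/def2-TZVP//B3LYP-D3(BJ)/ma-def2-SVP (with p functions on hydrogen) in a conductor-like polarizable continuum model of water. With the low modes after Grimme, the computed value is a barrier that comes to 20.2 kcal/mol above the separated molecules, in free energy (low modes after Grimme, 1 M) at ωB97M-V/def2-TZVP//B3LYP-D3(BJ)/ma-def2-SVP (with p functions on hydrogen) in a conductor-like polarizable continuum model of water.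

The level of theory is a separate question. How far apart do four levels stand on one set of structures? Level after level on the same structures (the saddle point and the minima on both sides, from B3LYP-D3(BJ)/ma-def2-SVP (with p functions on hydrogen)), the barrier in electronic energy above the separated molecules in a conductor-like polarizable continuum model of water reads 2.6 kcal/mol at B3LYP-D3(BJ)/ma-def2-SVP (with p functions on hydrogen), 9.0 kcal/mol at M06-2X/def2-TZVP, 12.5 kcal/mol at ωB97X-D/def2-TZVP and 10.3 kcal/mol at ωB97M-V/def2-TZVP.

What does the continuum do to the barrier? For the first of three media, going from the gas phase to a conductor-like polarizable continuum model of dichloromethane at B3LYP-D3(BJ)/ma-def2-SVP (with p functions on hydrogen), both on the geometries optimised in a conductor-like polarizable continuum model of water, in electronic energy, raises the barrier, counted from the separated molecules, by 16.1 kcal/mol. For the second, going from the gas phase to a conductor-like polarizable continuum model of acetonitrile at B3LYP-D3(BJ)/ma-def2-SVP (with p functions on hydrogen), both on the geometries optimised in a conductor-like polarizable continuum model of water, in electronic energy, raises the barrier, counted from the separated molecules, by 17.7 kcal/mol. For the third, the medium of the geometry, going from the gas phase to a conductor-like polarizable continuum model of water at B3LYP-D3(BJ)/ma-def2-SVP (with p functions on hydrogen), both on the geometries optimised in a conductor-like polarizable continuum model of water, in electronic energy, raises the barrier, counted from the separated molecules, by 18.0 kcal/mol.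

Where does the step lead? The path has a reaction energy that comes to 2.6 kcal/mol between the minima at the two ends of the path, in electronic energy at B3LYP-D3(BJ)/ma-def2-SVP (with p functions on hydrogen) in a conductor-like polarizable continuum model of water. The step has a reaction energy that comes to 1.8 kcal/mol between the minima at the two ends of the path, in electronic energy at ωB97M-V/def2-TZVP//B3LYP-D3(BJ)/ma-def2-SVP (with p functions on hydrogen) in a conductor-like polarizable continuum model of water.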